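A: The forecaster thought of a ring the moment it saw this step.

B: Which step?

A: This one: `[H]/N=C/[CH:2]=[N:6]\[C:3](=C)[C:8](C)(C)[CH3:1]>>C[C:8](C)=[CH2:1].[H]/N=C/[CH2:2][N:6]=[C:3]=C`.

B: Read it off for me.

A: C8 carries two methyl groups and the methyl carbon C1, and it is joined to C3. C3 carries a methylene end and is bound to N6, and N6 is double-bonded to C2. C1 holds H1. On the product side stand `C=C(C)C` and `[H]/N=C/CN=C=C`.

B: What must change?

A: H1 leaves C1 for C2: C2-H1 forms, C1-H1 breaks and C8-C3 breaks. C8-C1 rises to a double bond, C3-N6 rises to a double bond, and C2-N6 drops to a single bond. The reacting atoms H1, C1, C8, C3, N6 and C2 make up a ring of six.

B: What height did the forecaster look for?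

A: The forecaster reasoned that a ketenimine product should push the barrier toward the upper part of the range for thermal fragmentations of this kind.

B: And the two partial bonds to H1?

A: The forecaster argued that a transfer between two carbons should be nearly symmetric. It expected C1-H1 and C2-H1 to be of comparable length, with the breaking one slightly the shorter.

B: And the transition state as a whole?

A: The forecaster reasoned that H1 should stand roughly midway and that the C8-C3 cleavage should be advanced. The forecaster concluded that the transition state would be central.

B: Now the calculation. What sort of point does it locate?

A: The optimised saddle point has a single imaginary frequency of 1169i cm-1.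

B: What moves in that mode?

A: Of the stretching of the three forming and breaking bonds in the imaginary mode, C2-H1 makes up 50%, and of the stretching of the three forming and breaking bonds in the imaginary mode, C1-H1 makes up 49%. For the heavy-atom bond, of the stretching of the three forming and breaking bonds in the imaginary mode, C8-C3 makes up 1%.

B: Take the new bond to H1.

A: The path ends with a C2-H1 distance of 1.10 Å at the product end of the path, and the saddle point has a C2-H1 distance of 1.38 Å at the transition state. The forecast of 1.42 Å for C2-H1 is 0.04 Å longer than the calculated value and counts as a hit.

B: And the bond that H1 leaves?

A: The path starts with a C1-H1 distance of 1.10 Å at the reactant end of the path, and the saddle point has a C1-H1 distance of 1.34 Å at the transition state. The forecast of 1.38 Å for C1-H1 is 0.04 Å longer than the calculated value and counts as a hit. C1-H1 at the transition state, 1.34 Å, is shorter than C2-H1, 1.38 Å.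

B: The carbon-carbon bond that parts?

A: It opens from a C8-C3 distance of 1.53 Å at the reactant end of the path to a C8-C3 distance of 2.37 Å at the transition state.

B: What measures the bonding itself?

A: The bond orders are of Wiberg's kind, in the IAO basis and the charges are IAO charges, at B3LYP-D3(BJ)/def2-SVP. H1 is shared between C2-H1 with a bond order of 0.42 at the transition state and C1-H1 with a bond order of 0.48. The carbon frame shows C8-C3 with a bond order of 0.28 and C8-C1 with a bond order of 1.40. Toward the nitrogen the ring has C3-N6 with a bond order of 1.73 and C2-N6 with a bond order of 1.25.

B: And the charge on the carbon that receives H1?

A: C2 goes from 0.02 e on C2 at the reactant end of the path to -0.09 e on C2 at the transition state.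

B: How far has each bond come?

A: C2-H1 has made 46% of its change in bond order, and C1-H1 has made 50% of its change in bond order. At the transition state, C1-H1 and C2-H1 are about equally far along. C8-C3 has made 71% of its change in bond order at the transition state. On average the three forming and breaking bonds stand at 56% of their change in bond order. Along the path the bonds change in one stage. The blind forecast that the transition state would be central holds: the transition state is central.

B: Now the energies. On what footing?

A: Energies are given in electronic energy at ωB97M-V/def2-TZVP//B3LYP-D3(BJ)/def2-SVP in the gas phase, unless something else is named, and a barrier is counted from the minimum at the reactant end of the path.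

B: Where do the two ends of the path lie?

A: The step comes with a 28.3 kcal/mol reaction energy in electronic energy between the minima at the two ends of the path at ωB97M-V/def2-TZVP//B3LYP-D3(BJ)/def2-SVP in the gas phase.

B: And the climb to the saddle point?

A: On the geometries optimised at B3LYP-D3(BJ)/def2-SVP, the saddle point's and those of the minima on both sides, the barrier in electronic energy above the minimum at the reactant end of the path in the gas phase comes to 60.0 kcal/mol at B3LYP-D3(BJ)/def2-SVP, 65.5 kcal/mol at M06-2X/def2-TZVP and 68.0 kcal/mol at ωB97M-V/def2-TZVP. The blind forecast of 47.0 kcal/mol for the barrier in electronic energy above the minimum at the reactant end of the path at ωB97M-V/def2-TZVP//B3LYP-D3(BJ)/def2-SVP in the gas phase lies 21.0 kcal/mol under the calculated value.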